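You asked which bonds change, and here is the step: `[Rh+2:2]<-1<-2<-3<-4([O:4]C(C(C)(C)C)=[O:5])(<-[n:3]5c(-c6sc(C(=O)NCc7ccc(F)cc7)c[cH:6]6)ccnc5NC)<-[cH]5[cH-]1[cH]4[cH]3[cH]52>>[Rh+2:2]<-1<-2<-3<-4<-5(<-[cH]6[cH]1[cH]4[cH]3[cH-]26)([c:6]1c(-c2ccnc([n:3]25)NC)sc(c1)C(NCc1ccc(cc1)F)=O)<-[O:4]=C([OH:5])C(C)(C)C`. As drawn, Rh2-C6 and H6-O5 form, and C6-H6 breaks. The step is a carbon-hydrogen cleavage at rhodium in which a bound carboxylate takes the hydrogen.

Now read what sits on the metal. Arrows mark atoms through which ligands lend electrons to the metal, and neighbouring carbons with arrows are held side-on as one unit. OrbMol v2 (a neural network potential) supplied geometries and energies. The ligands on Rh2 at the start include cyclopentadienyl and pivalate. The pivalate reaches Rh2 through O4, and its other oxygen, O5, points away from the metal, ready to collect H6. The third partner is the large organic ligand, which lends N3 of its pyrimidine ring to Rh2. A methylamino group sits on the ring carbon beside N3. The pyrimidine ring is joined to a thiophene ring, and C6, the carbon that carries H6, is the thiophene carbon next to that join. At the far end of the thiophene ring hangs an amide with a fluorobenzyl group on its nitrogen.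

The drawing leaves some things open. Are C6 and the metal really apart when the step begins? At the start C6 touches Rh2, although the drawing gives no bond. What charge does the whole assembly carry? The complex holds a single positive charge, with no counterion.

Follow the moving atoms next. At the outset Rh2-C6 is 2.45 Å, at the top 2.18 Å, at the finish 2.02 Å. At the outset C6-H6 is 1.08 Å, at the top 1.30 Å, and at the top H6-O5 is 1.35 Å, at the finish 0.98 Å. The angle C6-H6-O5 is 170° at the top, and the angle O4-Rh2-C6 is 100° at the top. H6 therefore travels in a line from C6 to O5 at the crossing point. Watch the pivalate as well. Rh2-O4 is 2.04 Å at the outset, 2.07 Å at the top and 2.13 Å at the finish. In the final form O4 still sits on Rh2 as the carbonyl oxygen of pivalic acid, with the former H6 on O5. C6 and N3 now both hold Rh2, and with the ring carbons between them they form a new ring around the metal. The angle N3-Rh2-C6 is 78° at the top and 79° at the finish.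

Now the energies. OrbMol v2 imitates ωB97M-V/def2-TZVPD; a small network trained at that level on like steps corrected the electronic energies. Zero-point energy is not part of the electronic energies, while a hydrogen moves in this step. Gas-phase electronic energy is meant, measured from the starting form. The path crosses an 8.6 kcal/mol barrier. The path was followed from a single initial conformer. The second minimum sits 9.1 kcal/mol below the first, and that leaves an activation barrier of 17.7 kcal/mol for the way back. What about the pivalate's earlier grip on the metal? Opening the carboxylate chelate comes before this step and is not in the barrier. Just this one step of the cycle was calculated.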